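Notes to self: one saddle point, several levels. The step as drawn: `C=C/C=C/[c:4]1o[cH:2][cH:1][cH:8]1.O=C[C:3](Cl)=[CH2:5]>>C=C/C=C/[C@:4]12O[C@H:2]([CH:1]=[CH:8]1)[C@@:3](Cl)(C=O)[CH2:5]2`.

In the five-membered ring of the first molecule, C4 carries the open chain with its two double bonds and is joined to the ring oxygen. C2 stands on the other side of that oxygen and carries hydrogen. On the second molecule, C3 carries chlorine and the formyl group, and C5 is a methylene end. Two bonds form, C4-C5 and C2-C3. C4-C8, C1-C2 and C5-C3 each drop to a single bond, and C8-C1 rises to a double bond.

The step drawn here, read from left to right, is a Diels-Alder reaction.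

The saddle point and the minima on both sides were optimised at B3LYP-D3(BJ)/def2-SVP in gas phase. At the saddle point the reacting atoms form a ring of six atoms, and the transition state is exo, with formyl as the reference group, and s-cis.

Open questions: how high is the barrier on these structures, and does the step end below its start? How far apart are the numbers when other levels are applied to the same structures?

Unless something else is named, an energy here is an electronic energy at B3LYP-D3(BJ)/def2-SVP in the gas phase and a barrier is counted from the separated molecules. The calculation finds a 17.0 kcal/mol barrier at B3LYP-D3(BJ)/def2-SVP in the gas phase, in electronic energy, above the separated molecules. For the whole step it has a -2.5 kcal/mol reaction energy at B3LYP-D3(BJ)/def2-SVP in the gas phase, in electronic energy, between the separate, relaxed molecules of the two sides.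

Single points come next, one functional after another, and the first brings a 16.9 kcal/mol barrier at M06-2X/6-311+G(d,p)//B3LYP-D3(BJ)/def2-SVP in the gas phase, in electronic energy, above the separated molecules. Its companion for the whole step is a -8.4 kcal/mol reaction energy at M06-2X/6-311+G(d,p)//B3LYP-D3(BJ)/def2-SVP in the gas phase, in electronic energy, between the separate, relaxed molecules of the two sides. How large is the shift in the barrier? With B3LYP-D3(BJ)/def2-SVP as the reference, M06-2X/6-311+G(d,p)//B3LYP-D3(BJ)/def2-SVP moves the barrier, counted from the separated molecules, by no more than 0.1 kcal/mol, in electronic energy in the gas phase: the two values count as about the same.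

The next functional has its own basis set and yields a 15.4 kcal/mol barrier at PBE0-D3(BJ)/def2-TZVP//B3LYP-D3(BJ)/def2-SVP in the gas phase, in electronic energy, above the separated molecules. Beside that stands a -7.8 kcal/mol reaction energy at PBE0-D3(BJ)/def2-TZVP//B3LYP-D3(BJ)/def2-SVP in the gas phase, in electronic energy, between the separate, relaxed molecules of the two sides. And the shift this time? With B3LYP-D3(BJ)/def2-SVP as the reference, PBE0-D3(BJ)/def2-TZVP//B3LYP-D3(BJ)/def2-SVP gives a barrier, counted from the separated molecules, that is 1.6 kcal/mol lower, in electronic energy in the gas phase.

The last two levels share a functional and differ in basis set. Starting with the basis set of the geometry's own level, the calculation arrives at an 18.3 kcal/mol barrier at ωB97X-D/def2-SVP//B3LYP-D3(BJ)/def2-SVP in the gas phase, in electronic energy, above the separated molecules, paired with a -9.1 kcal/mol reaction energy at ωB97X-D/def2-SVP//B3LYP-D3(BJ)/def2-SVP in the gas phase, in electronic energy, between the separate, relaxed molecules of the two sides. Which way does this one shift? With B3LYP-D3(BJ)/def2-SVP as the reference, ωB97X-D/def2-SVP//B3LYP-D3(BJ)/def2-SVP gives a barrier, counted from the separated molecules, that is 1.3 kcal/mol higher, in electronic energy in the gas phase.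

Then the other basis set, with a 21.6 kcal/mol barrier at ωB97X-D/def2-TZVP//B3LYP-D3(BJ)/def2-SVP in the gas phase, in electronic energy, above the separated molecules. For the whole step, this level has a -5.0 kcal/mol reaction energy at ωB97X-D/def2-TZVP//B3LYP-D3(BJ)/def2-SVP in the gas phase, in electronic energy, between the separate, relaxed molecules of the two sides. One shift remains to note: with B3LYP-D3(BJ)/def2-SVP as the reference, ωB97X-D/def2-TZVP//B3LYP-D3(BJ)/def2-SVP gives a barrier, counted from the separated molecules, that is 4.6 kcal/mol higher, in electronic energy in the gas phase.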